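In `O=[C:7]1[CH:4]=[C:3](C(F)(F)F)[C@H:9]1c1ccncc1>>O=[C:7]=[CH:4]/[C:3](C(F)(F)F)=[CH:9]\c1ccncc1`, C7-C9 breaks, and no bond forms between atoms that were apart. Three other bonds change their order: C7-C4 rises to a double bond, C3-C9 rises to a double bond, and C4-C3 drops to a single bond. The step drawn here, read from left to right, is an electrocyclic ring opening of a cyclobutenone to a vinylketene. The structure on the left holds a four-membered ring. Within it, C7 carries the oxygen, C3 the trifluoromethyl group and C9 the pyridyl group, while C4 bears a hydrogen. On the right the ring is gone, and an open chain runs from the oxygen through C7 and C4 to C3 and C9, with the trifluoromethyl group still on C3 and the pyridyl group still on C9.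

The saddle point and the minima on both sides were optimised at B3LYP-D3(BJ)/def2-SVP in the gas phase. Every other level discussed here is a single point on those geometries. Two questions are open. How high is the barrier of this step at the level of the optimisation? And how far does that figure differ at the other levels, for the barrier and for the reaction energy alike?

Energies are given in electronic energy at B3LYP-D3(BJ)/def2-SVP in the gas phase, unless something else is named, and a barrier is counted from the reactant at its lowest located minimum. For the step as drawn, the calculation arrives at a 24.2 kcal/mol barrier in electronic energy above the reactant at its lowest located minimum at B3LYP-D3(BJ)/def2-SVP in the gas phase. The balance of the step is a reaction energy in electronic energy between the separate, relaxed molecules of the two sides at B3LYP-D3(BJ)/def2-SVP in the gas phase that comes to -8.3 kcal/mol.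

The next level to take up is B3LYP/def2-SVP. On the same geometries, the calculation yields a 24.8 kcal/mol barrier in electronic energy above the reactant at its lowest located minimum at B3LYP/def2-SVP//B3LYP-D3(BJ)/def2-SVP in the gas phase. For the two sides, the balance stands as a reaction energy in electronic energy between the separate, relaxed molecules of the two sides at B3LYP/def2-SVP//B3LYP-D3(BJ)/def2-SVP in the gas phase that comes to -7.5 kcal/mol. Going from B3LYP-D3(BJ)/def2-SVP to B3LYP/def2-SVP//B3LYP-D3(BJ)/def2-SVP, in electronic energy in the gas phase, moves the barrier, counted from the reactant at its lowest located minimum, by 0.6 kcal/mol, which counts as about the same.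

Then comes M06-2X/6-311+G(d,p), which has another functional and another basis set. What does it assign to this one saddle point, and how far does that figure lie from the one at the optimisation level? On those same geometries, the step shows a 27.0 kcal/mol barrier in electronic energy above the reactant at its lowest located minimum at M06-2X/6-311+G(d,p)//B3LYP-D3(BJ)/def2-SVP in the gas phase. The balance of the step is a reaction energy in electronic energy between the separate, relaxed molecules of the two sides at M06-2X/6-311+G(d,p)//B3LYP-D3(BJ)/def2-SVP in the gas phase that comes to -8.0 kcal/mol. Going from B3LYP-D3(BJ)/def2-SVP to M06-2X/6-311+G(d,p)//B3LYP-D3(BJ)/def2-SVP, in electronic energy in the gas phase, raises the barrier, counted from the reactant at its lowest located minimum, by 2.8 kcal/mol.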